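What sits on the reacting atoms? The cation as drawn, `COc1ccccc1[C+]([CH:7]=[CH2:3])[CH:2]=[CH2:6]`, has its formal charge on a carbon that bears three groups: a benzene ring with a methoxy group on the position next to the attachment, and two vinyl groups. C7 and C2 are the inner carbons of those vinyl groups, each bonded directly to the charged carbon. C3 and C6 are their methylene ends.

Which bonds change on the way to `COc1ccccc1C1=[CH:2][CH2:6][CH2:3][CH+:7]1`? C3-C6 is the new bond. It closes a five-membered ring of C2, C6, C3, C7 and the carbon that bears the benzene ring. C3-C7 drops to a single bond. C2-C6 drops to a single bond as well. In the drawn product the formal charge stands on C7, and a double bond links C2 to the ring carbon that carries the benzene ring.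

How high is the saddle point between these two structures, and what is the energy of the ring closure? The saddle point and the minima on both sides were optimised at B3LYP-D3(BJ)/def2-SVP in the gas phase. The level is B3LYP-D3(BJ)/def2-SVP in the gas phase and the energies are given in electronic energy, unless something else is named; a barrier is counted from the reactant at its lowest located minimum. For this step the calculation finds a barrier of 14.2 kcal/mol in electronic energy above the reactant at its lowest located minimum at B3LYP-D3(BJ)/def2-SVP in the gas phase. The ring closure comes with a reaction energy of -8.6 kcal/mol in electronic energy between the separate, relaxed molecules of the two sides at B3LYP-D3(BJ)/def2-SVP in the gas phase.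

What do single points on those optimised structures give at other levels? And what does B3LYP-D3(BJ)/def2-TZVP give, with the same functional and a second basis set? The step comes out there with a barrier of 14.4 kcal/mol in electronic energy above the reactant at its lowest located minimum at B3LYP-D3(BJ)/def2-TZVP//B3LYP-D3(BJ)/def2-SVP in the gas phase. For the ring closure there comes a reaction energy of -6.7 kcal/mol in electronic energy between the separate, relaxed molecules of the two sides at B3LYP-D3(BJ)/def2-TZVP//B3LYP-D3(BJ)/def2-SVP in the gas phase. In electronic energy in the gas phase, the change from B3LYP-D3(BJ)/def2-SVP to B3LYP-D3(BJ)/def2-TZVP//B3LYP-D3(BJ)/def2-SVP moves the barrier, counted from the reactant at its lowest located minimum, by 0.2 kcal/mol, which counts as about the same.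

What remains open is the last level, which differs from the geometry's own in functional and basis set alike. What does ωB97X-D/6-311+G(d,p) give? The step there has a barrier of 12.9 kcal/mol in electronic energy above the reactant at its lowest located minimum at ωB97X-D/6-311+G(d,p)//B3LYP-D3(BJ)/def2-SVP in the gas phase. The ring closure stands at a reaction energy of -13.6 kcal/mol in electronic energy between the separate, relaxed molecules of the two sides at ωB97X-D/6-311+G(d,p)//B3LYP-D3(BJ)/def2-SVP in the gas phase. In electronic energy in the gas phase, the change from B3LYP-D3(BJ)/def2-SVP to ωB97X-D/6-311+G(d,p)//B3LYP-D3(BJ)/def2-SVP lowers the barrier, counted from the reactant at its lowest located minimum, by 1.3 kcal/mol.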